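I begin with what the forecaster could see. It had the structures, the bonds that change, the level and the medium. It had no number of the calculation, so no length, charge or energy to lean on. The step as drawn is `CC(C)/[CH:4]=[S+:6]/[O-:7].C[C:2](c1ccoc1)=[CH2:3]>>CC(C)[C@@H:4]1[S:6][O:7][C@@:2](C)(c2ccoc2)[CH2:3]1`. The step drawn here, read from left to right, is a 1,3-dipolar cycloaddition of a sulfine (a thiocarbonyl oxide) to an alkene. Partner A is `CC(C)/[CH:4]=[S+:6]/[O-:7]`, which bears C4, S6 and O7, and partner B is `[CH2:3]=[C:2](C)c1ccoc1`, which bears C2 and C3.

I read the drawing. C4 carries the isopropyl group and is double-bonded to S6. S6 carries O7, and O7 bears the negative charge. C2 carries a methyl group and a furyl ring. It is double-bonded to C3, a methylene end. The new bonds are C4-C3 and O7-C2. The product ring holds five atoms: C4, C3, C2, O7 and S6.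

Now I follow the forecaster. The forecaster reasoned that attack at C3 would leave positive character on C2. It thought the methyl group and the furyl ring would stabilise that charge. The forecaster expected C4 to act as the nucleophilic end of the dipole, probably mistakenly, since in a sulfine that end is usually the oxygen. It expected C4-C3 to be the shorter of the two bonds at the transition state. It expected O7-C2 to stay long until charge had gathered on C2. The forecaster guessed a length for each of the two. The forecaster judged the sulfine a modest dipole. It reasoned that the alkene had no strong acceptor to activate it. The forecaster argued that bringing two molecules together would cost entropy, and it guessed a figure for the barrier. The forecaster concluded that long bonds and an open ring would mean an early transition state.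

I turn to the calculation. Its transition state carries a single imaginary frequency of 340i cm-1. I take the forming bonds one at a time. The optimised structure has a C4-C3 distance of 2.12 Å at the transition state. The forecast of 2.12 Å for C4-C3 was exactly right, which counts as a hit. The same structure has an O7-C2 distance of 2.48 Å. The forecast of 2.50 Å for O7-C2 was 0.02 Å too long, which counts as a hit. For scale, the ring ends up with a C4-C3 distance of 1.54 Å at the product end of the path and an O7-C2 distance of 1.45 Å. I look at the imaginary mode next. C4-C3 makes up 75% of the stretching of the two forming bonds in the imaginary mode, and O7-C2 makes up 25% of the stretching of the two forming bonds in the imaginary mode.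

Now I want bond orders. Bond orders are Wiberg bond orders in the IAO basis and charges are IAO charges, at B3LYP-D3(BJ)/def2-SVP. The saddle point shows C4-C3 with a bond order of 0.43 at the transition state and O7-C2 with a bond order of 0.19. The bonds already present in the partners show C4-S6 with a bond order of 1.28, C3-C2 with a bond order of 1.46 and S6-O7 with a bond order of 1.16. How much of the way has each forming bond covered? C4-C3 has covered 43% of the way to its product bond order, and O7-C2 has covered 20% of the way to its product bond order. The two forming bonds have made 31% of their change in bond order on average. The blind forecast that the transition state would be early holds: the transition state is early. Now the sequence. Along the path C4-C3 changes before O7-C2, and at the transition state, C4-C3 is further along than O7-C2. The path runs in one stage, with a synchronicity of 0.64 at the transition state.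

Which frontier pairing has the narrower gap? The gap from the HOMO of partner B to the LUMO of partner A at B3LYP-D3(BJ)/def2-SVP, 4.2 eV, is smaller than the gap from the HOMO of partner A to the LUMO of partner B at B3LYP-D3(BJ)/def2-SVP, 6.1 eV. And the charge between the partners? Partner B has given up 0.12 e of charge at the transition state, and partner A has taken up 0.12 e of charge at the transition state.

Last comes the energy. Energies are given in free energy (harmonic, 1 atm) at ωB97M-V/def2-TZVP//B3LYP-D3(BJ)/def2-SVP in the gas phase, unless something else is named, and a barrier is counted from the separated molecules. The overall step comes to a -18.4 kcal/mol reaction energy in free energy (harmonic, 1 atm) between the separate, relaxed molecules of the two sides at ωB97M-V/def2-TZVP//B3LYP-D3(BJ)/def2-SVP in the gas phase. The climb to the transition state comes out as a barrier of 31.4 kcal/mol in free energy (harmonic, 1 atm) above the separated molecules at ωB97M-V/def2-TZVP//B3LYP-D3(BJ)/def2-SVP in the gas phase. The blind forecast of 26.0 kcal/mol for the barrier in free energy (harmonic, 1 atm) above the separated molecules at ωB97M-V/def2-TZVP//B3LYP-D3(BJ)/def2-SVP in the gas phase was 5.4 kcal/mol too low.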